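`C[C:1](C)=[S+:3][O-:2].C[C:6]#[C:7]c1cccnc1`

Study notes, for later me. Start with the ring: five atoms, C1, S3, O2, C6 and C7, are the ones in which the bonds change. Three of them come from one molecule and two from the other. Here is the reaction as drawn: `C[C:1](C)=[S+:3][O-:2].C[C:6]#[C:7]c1cccnc1>>C[C:1]1(C)[S:3][O:2][C:6](C)=[C:7]1c1cccnc1`.

The step drawn here, read from left to right, is a 1,3-dipolar cycloaddition of a sulfine (a thiocarbonyl oxide) to an alkyne.

Take the left partner, `C[C:1](C)=[S+:3][O-:2]`. C1 carries two methyl groups and is double-bonded to S3. S3 has a formal positive charge, and O2, bonded to S3, has a formal negative charge. The three-atom unit runs C1, S3, O2, with C1 and O2 at its two ends. The right partner is `C[C:6]#[C:7]c1cccnc1`, with the triple bond C6-C7: C6 carries a methyl group and C7 carries the pyridine ring.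

The product `C[C:6]1=[C:7](c2cccnc2)[C:1](C)(C)[S:3][O:2]1` is a five-membered ring. In it C1 keeps both methyl groups and is bonded to S3 and C7. O2 is bonded to S3 and C6, and C6 and C7 are joined by a double bond. The formal charges are gone from the drawing.

Bonds to track: C1-C7 forms and O2-C6 forms, so two new bonds close the ring. C1-S3 drops to a single bond. C7-C6 is a triple bond on the left and a double bond on the right.

Open questions for the walk along the path. How high is the barrier? Where on the path does the transition state lie? In how many stages does the path run? And do the two new bonds change together or one after the other?

Bookkeeping comes next. For the energies, barriers are counted from the complex of the two partners; unless something else is named they are given in electronic energy, in the gas phase, at B3LYP-D3(BJ)/def2-SVP. For the bonds, the bond orders are of Wiberg's kind, in the IAO basis and the charges are IAO charges.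

Now walk from the reactant end. The things to look at are the two contacts that span the gap between the three-atom unit and the alkyne: C1 to C7 and O2 to C6. Both contacts are in view on the climb, where at 25% of the stretch of the path in which the bonds change the electronic energy at B3LYP-D3(BJ)/def2-SVP in the gas phase is 21.6 kcal/mol above the complex of the two partners, with C1-C7 at 2.52 Å (bond order 0.15), O2-C6 at 2.14 Å (0.22).

Where is the top? The transition state comes at 38% of the stretch of the path in which the bonds change, and judged by how far the bond changes have come, the transition state is early. For the height of that saddle point, the computed value is a 23.7 kcal/mol barrier in electronic energy above the complex of the two partners at B3LYP-D3(BJ)/def2-SVP in the gas phase. Beside it stands a 31.1 kcal/mol barrier in electronic energy above the complex of the two partners at ωB97M-V/def2-TZVP//B3LYP-D3(BJ)/def2-SVP in the gas phase.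

Back to the two new bonds. C1-C7 is half changed at 53% of the stretch of the path in which the bonds change, and O2-C6 is half changed at 48% of that stretch. As for the stages, the path runs in one stage.

Next, go past the saddle point and look at the same two contacts again. At 97% of the stretch of the path in which the bonds change the electronic energy at B3LYP-D3(BJ)/def2-SVP in the gas phase is 25.2 kcal/mol below the complex of the two partners, with C1-C7 at 1.65 Å (bond order 0.91), O2-C6 at 1.39 Å (1.02). At 97% of that stretch the path is not yet at its end: the energy there lies 19.6 kcal/mol above the minimum at the product end of the path. The calculation gives a reaction energy of -44.8 kcal/mol in electronic energy between the minima at the two ends of the path at B3LYP-D3(BJ)/def2-SVP in the gas phase. Oxidised sulfur needs a larger basis than def2-SVP. On the same geometries the more reliable ωB97M-V/def2-TZVP gives this step a reaction energy of -38.8 kcal/mol.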